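The hydrogen member: `[CH2:2]=[N+:8]=[N-:3].COC[C:4]#[CH:5]>>COC[C:4]1=[CH:5][N:3]=[N:8][CH2:2]1`. The phenyl member: `c1ccc([CH:2]=[N+:8]=[N-:3])cc1.COC[C:4]#[CH:5]>>COC[C:4]1=[CH:5][N:3]=[N:8][C@H:2]1c1ccccc1`.

The pair shown is made of two reactions of a single class: each time, from left to right as drawn, a 1,3-dipolar cycloaddition of a diazo compound to an alkyne.

One change between the two: on C2 the hydrogen member has a hydrogen where the phenyl member has a phenyl group. Left-hand side: diazomethane in the hydrogen member, phenyldiazomethane in the phenyl member, each with C2 double-bonded to N8 and N8 double-bonded to N3, formal plus on N8, formal minus on N3. The partner in both is the same alkyne, C4 triple-bonded to C5, with a methoxymethyl group on C4 and a hydrogen on C5. Right-hand side: one molecule, a five-membered ring running C2, C4, C5, N3, N8 and back to C2. New in it are C2-C4 and N3-C5, the two bonds that form. C2-N8 drops to a single bond, C4-C5 drops to a double bond, and the formal charges on N8 and N3 are gone. Note for later: the changed group stands directly on an atom whose bonds change, on both sides of the arrow. In the ring, C2 is a methylene in the hydrogen member; in the phenyl member it is a ring carbon with one hydrogen, drawn with a defined configuration.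

The four reaction energies are electronic energies, computed for the gas phase; which member has the lower, that is the more negative, reaction energy is said only for differences above 1.0 kcal/mol; for both members the reaction energy is taken between the separate, relaxed molecules of the two sides, right-hand side less left-hand side; at neither level is a structure relaxed again: reactants and products stand as optimised at B3LYP-D3(BJ)/def2-SVP.

The hydrogen member has a reaction energy of -55.6 kcal/mol at B3LYP-D3(BJ)/def2-SVP, the phenyl member one of -52.2 kcal/mol, so that the hydrogen member lies 3.4 kcal/mol lower.

At B3LYP-D3(BJ)/def2-TZVP the hydrogen member shows a reaction energy of -50.6 kcal/mol, the phenyl member one of -46.0 kcal/mol: a difference of 4.6 kcal/mol, and the hydrogen member lies lower.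

The phenyl member's reaction energy less the hydrogen member's equals the energy of an exchange on paper, in which the phenyl member's reaction runs forwards and the hydrogen member's backwards.

As the level changes, the hydrogen member's reaction energy shifts by +5.0 kcal/mol, the phenyl member's by +6.2 kcal/mol: the difference goes from +3.4 kcal/mol to +4.6 kcal/mol, a change of 1.2 kcal/mol.

From 491 reactions of this class 566 pairs were formed and counted: the median shift of a reaction energy is 5.3 kcal/mol in size, the median change of a difference 0.6 kcal/mol; eight in ten differences change by 1.2 kcal/mol or less; a lower member is named at B3LYP-D3(BJ)/def2-SVP in 448 pairs; at B3LYP-D3(BJ)/def2-TZVP that member stays lower in 390, gives way in 3, and the call is too close in 55; this pair is one of the pairs counted for the class.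

In the case of one more pair from this class, take the difference at B3LYP-D3(BJ)/def2-TZVP to be its value at B3LYP-D3(BJ)/def2-SVP: within 1.2 kcal/mol of that value eight times out of ten; the ranking is kept in 390 of 448 ranked pairs; single reaction energies are shifted at least twice as much, 5.3 kcal/mol against 0.6 kcal/mol in the median; the 1.2 kcal/mol reflects how the differences scatter, not how accurate either level is.

For this pair the rule is off by 1.2 kcal/mol, a miss within the 1.2 kcal/mol that covers eight pairs in ten; and the hydrogen member keeps the lower reaction energy from B3LYP-D3(BJ)/def2-SVP to B3LYP-D3(BJ)/def2-TZVP.

How often such an estimate holds was counted on some computed cases of the class; for further cases it may hold less often.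

The reaction energies are better taken from ωB97M-V/def2-TZVP, which on the same geometries gives -57.3 kcal/mol for the hydrogen member and -54.6 kcal/mol for the phenyl member.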